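Student: When the triaminopyrazole closes a bond across its own ring, where on the path does the top of the climb lie, and how high is it?

Let us begin with what the drawing shows. The reactant `N[c:3]1[n:9][nH][c:4](N)[c:6]1N` is a five-membered ring of three carbons and two nitrogens. C3, C6 and C4 each carry an amino group. N9 is the ring nitrogen that bears no hydrogen. It is bonded to C3 on one side and to the ring nitrogen with the hydrogen on the other side, and that nitrogen is in turn bonded to C4. So C4 and N9 are not neighbours; one ring atom separates them. In the product `N[C:3]1=[C:6](N)[C@@:4]2(N)N[N:9]12` the C4-N9 bond forms. That closes a ring of three atoms out of C4, N9 and the nitrogen between them, and it leaves a ring of four atoms made of C3, C6, C4 and N9. In the product drawing C3 and C6 are joined by a double bond, and C4 has four single bonds, one of them to its amino group.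

What would one expect from these drawings alone? The forecaster reasoned that the flat ring gives up all of its special stabilization and that two small fused rings have to be paid for on top. It reasoned that the amino groups would not change this picture much. The product should therefore lie high above the reactant, and the barrier was expected to stand above that again. From such a costly product the forecaster inferred that the transition state would look like the product, with C4 and N9 already close. The forecaster saw only one bond to make and no intermediate, so it expected a path without a hidden second event.

Now walk along the path with your eye on the distance between C4 and N9. Two conventions come in here. On the energies, what follows is electronic energy at B3LYP-D3(BJ)/def2-SVP in the gas phase wherever nothing else is named, with each barrier counted from the minimum at the reactant end of the path. On the bonds, bond orders are Wiberg bond orders in the IAO basis.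

Look at the new contact on the way up: 26% into the stretch of the path in which the bonds change, the electronic energy at B3LYP-D3(BJ)/def2-SVP in the gas phase stands at 82.9 kcal/mol above the minimum at the reactant end of the path; C4-N9 is 1.89 Å long (bond order 0.35).

How high is the top? The calculation gives a barrier of 83.7 kcal/mol in electronic energy above the minimum at the reactant end of the path at B3LYP-D3(BJ)/def2-SVP in the gas phase. On the same geometries the calculation also gives a barrier of 79.7 kcal/mol in electronic energy above the minimum at the reactant end of the path at ωB97M-V/def2-TZVP//B3LYP-D3(BJ)/def2-SVP in the gas phase. On the height, the blind forecast of 72.0 kcal/mol for the barrier in electronic energy above the minimum at the reactant end of the path at B3LYP-D3(BJ)/def2-SVP in the gas phase came out 11.7 kcal/mol too low.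

Where does the top stand among the bond changes? By the calculation, the transition state comes at 41% of the stretch of the path in which the bonds change. On the position, the blind forecast that the transition state would be late does not hold: judged by how far the bond changes have come, the transition state is central.

Beyond the top, keep watching the same two atoms until the bond changes end. There, 100% into the stretch of the path in which the bonds change, the electronic energy at B3LYP-D3(BJ)/def2-SVP in the gas phase stands at 77.5 kcal/mol above the minimum at the reactant end of the path; C4-N9 is 1.52 Å long (bond order 0.82).

One question remains, namely how the bond changes are spread over the path: the blind forecast that the path would run in one stage holds: along the path the bonds change in one stage.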